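`CC[N+:9](=[CH2:6])[O-:7].FC(F)(F)[C:2]#[CH:8]>>CC[N:9]1[CH2:6][CH:8]=[C:2](C(F)(F)F)[O:7]1`

`C=CC[N+:9](=[CH2:6])[O-:7].FC(F)(F)[C:2]#[CH:8]>>C=CC[N:9]1[CH2:6][CH:8]=[C:2](C(F)(F)F)[O:7]1`

The two reactions shown share their class: either one, taken from left to right as drawn, is a 1,3-dipolar cycloaddition of a nitrone to an alkyne.

Same in both: the alkyne on the left-hand side, with its C8-C2 triple bond, the trifluoromethyl group on C2 and a hydrogen on C8. Its partner on that side is a nitrone, with a double bond from N9 to the methylene carbon C6, a formal plus charge on N9 and a formal minus charge on O7. The right-hand side of the ethyl member and of the allyl member is one molecule, a five-membered ring running N9, C6, C8, C2, O7 and back to N9. Two bonds form, for both members: C6-C8 and O7-C2. C6-N9 drops to a single bond. C8-C2 drops to a double bond, the one double bond of the ring. No bond breaks outright, and both formal charges are gone on the right-hand side. The one changed group is the substituent on N9: ethyl in the ethyl member, allyl in the allyl member. On the left-hand side it stands directly on N9, the charged nitrogen of the C6-N9 double bond. On the right-hand side it stands on N9 again, now the ring nitrogen bonded to C6 and O7. The allyl group's own carbon-carbon double bond lies one carbon further off from N9.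

The structures of reactants and products were optimised once, at B3LYP-D3(BJ)/def2-SVP, and their harmonic frequencies come from that level too; lower means further towards the negative; at 1.0 kcal/mol or less apart, two reaction energies are too close to call; one definition serves both members: right-hand side less left-hand side, taken between the separate, relaxed molecules of the two sides; the reaction energies compared come from the single level B3LYP-D3(BJ)/def2-SVP, for the gas phase; in the free energies the temperature is 298.15 K and each molecule is an ideal gas at 1 atm; two molecules end as one in both reactions: translation and rotation are given up for vibration, a loss of entropy that the free energy counts and the electronic energy does not.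

For the reaction energy in electronic energy the calculation returns -54.2 kcal/mol for the ethyl member and -55.2 kcal/mol for the allyl member: too close to call, the difference being 1.0 kcal/mol.

The ethyl member has a reaction energy of -37.6 kcal/mol in free energy, the allyl member one of -38.8 kcal/mol; the allyl member's reaction energy is the lower of the two, by 1.2 kcal/mol.

The difference, the allyl member's reaction energy less the ethyl member's, is what a formal exchange would cost or give: the allyl member's reaction forwards together with the ethyl member's backwards.

The ethyl member's reaction energy shifts by +16.6 kcal/mol between electronic energy and free energy; the allyl member's shifts by +16.4 kcal/mol; the difference between the two changes by 0.2 kcal/mol, from -1.0 kcal/mol to -1.2 kcal/mol.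

Within the class (299 counted pairs from 305 reactions), signs aside, the median is 16.8 kcal/mol for a reaction energy's shift and 0.5 kcal/mol for a difference's change, and 1.1 kcal/mol bounds the change in eight pairs out of ten; of 191 pairs with a lower member in electronic energy, that member is still the lower in free energy in 175, the other one in none, and the call is too close in 16; the pairs counted for the class include this pair.

On a further pair from this class, estimate the difference in free energy by the one in electronic energy; eight times out of ten the two lie within 1.1 kcal/mol; of the 191 ranked pairs the ranking survives in 175; a difference changes by 0.5 kcal/mol in the median, a reaction energy on its own shifts by 16.8 kcal/mol: at least twice as much; agreement between the two settings is counted; the accuracy of the harmonic treatment is a separate matter.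

For this pair the rule is off by 0.2 kcal/mol, a miss within the 1.1 kcal/mol that covers eight pairs in ten; in electronic energy no lower member can be named, while in free energy the allyl member lies lower.

How often such an estimate holds was counted on some computed cases of the class; for further cases it may hold less often.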